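The bonds to make and break go on the board straight from the drawing: `CC(=O)c1ccc([C:4]#[N+:5][CH-:9]/[CH:2]=[N:6]/C)cc1>>CC(=O)c1ccc(-[c:4]2[n:6](C)[cH:2][cH:9][n:5]2)cc1`. One new bond forms, C4-N6, and no atom leaves. The open chain runs C4, N5, C9, C2, N6, and the new bond joins its two ends. In the reactant, N5 carries the formal positive charge and C9 the formal negative one, while C4 holds the aryl ring with its acetyl group. N6 keeps its methyl group on both sides. The rest of the change is a shift of bonds along the chain: C9-C2 rises to a double bond and C2-N6 drops to a single bond, and C4-N5, drawn triple in the reactant, ends up as a bond of the ring. The product holds a five-membered ring.

As drawn, from left to right, this step is a ring closure of a C-imidoyl nitrile ylide to an imidazole.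

So what do we want to know? How high is the saddle point? From which starting point do we count it? What happens to that number when we keep the structures and change the method, and what happens when we surround the molecule with a continuum?

We fix our convention now: the level is ωB97M-V/def2-TZVP//B3LYP-D3(BJ)/def2-SVP in the gas phase, the energies are given in electronic energy and a barrier is counted from the reactant at its lowest located minimum, unless something else is named. On that footing, the step has a barrier of 1.0 kcal/mol above the reactant at its lowest located minimum, in electronic energy at ωB97M-V/def2-TZVP//B3LYP-D3(BJ)/def2-SVP in the gas phase.

Now the starting point. The minimum at the reactant end of the path is a zero of its own, and counting from there the same saddle point stands at a barrier of 0.8 kcal/mol above the minimum at the reactant end of the path, in electronic energy at ωB97M-V/def2-TZVP//B3LYP-D3(BJ)/def2-SVP in the gas phase.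

Next we leave the structures alone and vary the method. Level after level on the same structures (the saddle point and the minima on both sides, from B3LYP-D3(BJ)/def2-SVP), the barrier in electronic energy above the reactant at its lowest located minimum in the gas phase reads 1.4 kcal/mol at B3LYP-D3(BJ)/def2-SVP, 1.6 kcal/mol at B3LYP-D3(BJ)/def2-TZVP, 1.4 kcal/mol at ωB97X-D/def2-SVP and 1.0 kcal/mol at ωB97M-V/def2-TZVP. We then hold each result against the method that made the geometry, and in electronic energy in the gas phase, the change from B3LYP-D3(BJ)/def2-SVP to B3LYP-D3(BJ)/def2-TZVP//B3LYP-D3(BJ)/def2-SVP moves the barrier, counted from the reactant at its lowest located minimum, by 0.2 kcal/mol: the two values count as about the same. The second comparison starts from the same place: in electronic energy in the gas phase, the change from B3LYP-D3(BJ)/def2-SVP to ωB97X-D/def2-SVP//B3LYP-D3(BJ)/def2-SVP moves the barrier, counted from the reactant at its lowest located minimum, by 0.0 kcal/mol: the two values count as about the same.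

Last, we wrap the molecule in a continuum, and the barrier, counted from the reactant at its lowest located minimum, moves by 0.9 kcal/mol on the way from the gas phase into a conductor-like polarizable continuum model of acetonitrile, at B3LYP-D3(BJ)/def2-SVP, in electronic energy: the two values count as about the same. We keep that liquid and swap the model: the barrier, counted from the reactant at its lowest located minimum, rises by 1.1 kcal/mol on the way from the gas phase into the SMD (solvation model based on density) continuum model of acetonitrile, at B3LYP-D3(BJ)/def2-SVP, in electronic energy. Then we change the liquid, and the barrier, counted from the reactant at its lowest located minimum, moves by 0.5 kcal/mol on the way from the gas phase into a conductor-like polarizable continuum model of toluene, at B3LYP-D3(BJ)/def2-SVP, in electronic energy: the two values count as about the same. The swap of model goes on the board once again: the barrier, counted from the reactant at its lowest located minimum, moves by 0.6 kcal/mol on the way from the gas phase into the SMD (solvation model based on density) continuum model of toluene, at B3LYP-D3(BJ)/def2-SVP, in electronic energy: the two values count as about the same.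

Where does the step lead?

The step has a reaction energy of -58.4 kcal/mol between the minima at the two ends of the path, in electronic energy at B3LYP-D3(BJ)/def2-SVP in the gas phase.

It also has a reaction energy of -67.7 kcal/mol between the minima at the two ends of the path, in electronic energy at ωB97M-V/def2-TZVP//B3LYP-D3(BJ)/def2-SVP in the gas phase.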